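In `c1cc([C@H:1]2[N:7]=[CH:2][CH2:6]2)ccn1>>c1cc(/[CH:1]=[N:7]\[CH:2]=[CH2:6])ccn1` the bonds at stake are C6-C1, C6-C2, N7-C1 and C2-N7. The step drawn here, read from left to right, is a four-electron ring opening of a 1-azetine.

The reactant `[CH:2]1=[N:7][C@H:1](c2ccncc2)[CH2:6]1` holds a four-membered ring of three carbons and one nitrogen, running from C1 to N7, on to C2 and C6, and back to C1. C2 and N7 share the ring's one double bond, an imine unit, and C2 carries one hydrogen. C6 is the ring's methylene group, with two hydrogens, and it is bonded to both C1 and C2. C1 is the saturated ring carbon beside the nitrogen. It bears one hydrogen and a pyridine ring, attached through the carbon opposite the pyridine nitrogen, and with its four different neighbours it is a stereocentre as drawn. None of the pyridine ring's bonds stands among those that change.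

All four bonds of the four-membered ring take part. C6-C1 breaks, and this is the one connection between atoms that is lost. C6-C2 rises to a double bond. N7-C1 rises to a double bond. C2-N7 drops to a single bond. No bond forms between atoms that were unconnected in the reactant, and each of C1, C2 and C6 keeps its hydrogens.

The product `[CH2:6]=[CH:2]/[N:7]=[CH:1]\c1ccncc1` is an open chain with a carbon-nitrogen double bond at C1 and a carbon-carbon double bond at C2, linked through the nitrogen. C1 now bears the pyridine ring and one hydrogen as the carbon of an imine unit, and it is a stereocentre no longer. C6 is a terminal methylene group. Across the C1-N7 double bond, the pyridine ring and C2 are drawn on the same side.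

In this class one molecule passes through the saddle point; level, geometries and harmonic frequencies: B3LYP-D3(BJ)/def2-SVP; an ideal gas, 298.15 K, 1 atm; barriers count from the reactant at its lowest located minimum. A Gibbs free energy of activation adds to the electronic barrier the changes in zero-point energy, thermal enthalpy and, times minus the temperature, entropy. A correction of -1.4 kcal/mol leads from 34.3 kcal/mol in electronic energy to 32.9 kcal/mol in free energy. 329 reactions counted for the class: a median correction of -1.6 kcal/mol, four in five between -2.4 kcal/mol and -1.1 kcal/mol; here it lies inside that range. For a further reaction of the class: its electronic barrier less 1.6 kcal/mol, margin 0.8 kcal/mol: enough in at least four of five counted reactions. Here: 34.3 kcal/mol less 1.6 kcal/mol leaves 32.7 kcal/mol, against 32.9 kcal/mol computed: 0.2 kcal/mol apart, inside the margin.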